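Two bonds have to be made in the step `[CH:3]#[N+:1][S-:9].C[C:2](c1ncco1)=[O:6]>>C[C@:2]1(c2ncco2)[S:9][N:1]=[CH:3][O:6]1`: C3-O6 and S9-C2. No drawn bond has to be broken outright. Two bonds are drawn with a changed multiplicity instead: C3-N1 is drawn triple on the left and double on the right, and O6-C2 drops to a single bond.

The molecule on the left is a chain of three heavy atoms. C3 carries the one hydrogen and is joined to N1 by the triple bond; N1 carries the formal positive charge, and S9 at the other end of the chain carries the formal negative charge. The other molecule is a ketone. Its carbon C2 carries a methyl group, the double bond to O6, and a five-membered ring holding one nitrogen and one oxygen. S9 has to reach C2 and C3 has to reach O6, so the two ends of the chain add across the carbon-oxygen double bond.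

The product holds a new five-membered ring. Going round it, one meets C2, S9, N1, C3 and O6, with C3-N1 as the double bond of that ring. C2 ends with four single bonds: to S9, to O6, to its methyl group and to the ring with nitrogen and oxygen. The product therefore holds two five-membered rings, linked by a single bond.

The step drawn here, read from left to right, is a 1,3-dipolar cycloaddition of a nitrile sulfide to a carbonyl group.

Unless something else is named, an energy here is an electronic energy at B3LYP-D3(BJ)/def2-SVP in the gas phase, and a barrier is counted from the complex of the two partners. Bond orders are Wiberg bond orders in the IAO basis.

Where does the transition state lie? The transition state lies at 35% of the stretch of the path in which the bonds change. How high does it stand? The calculation gives a barrier of 11.7 kcal/mol in electronic energy above the complex of the two partners at B3LYP-D3(BJ)/def2-SVP in the gas phase. Beside it stands a barrier of 14.2 kcal/mol in electronic energy above the complex of the two partners at ωB97M-V/def2-TZVP//B3LYP-D3(BJ)/def2-SVP in the gas phase. How far have the two forming bonds come at that saddle point? The two forming bonds have made 31% of their change in bond order at the transition state, on average: by that measure (under 40% early, over 60% late) it is early; where it lies on the way, in per cent of the stretch, is another measure. Along the path the bonds change in one stage.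

Where do C3-O6 and S9-C2 stand beyond the transition state? At 51% of the stretch of the path in which the bonds change the electronic energy at B3LYP-D3(BJ)/def2-SVP in the gas phase is 6.6 kcal/mol above the complex of the two partners, with C3-O6 at 1.64 Å (bond order 0.67), S9-C2 at 2.65 Å (0.42). Toward the close of the stretch, the atoms to look at are again C3, O6, S9 and C2. At 98% of that stretch the energy is -18.2 kcal/mol, with C3-O6 at 1.37 Å (bond order 1.03), S9-C2 at 2.08 Å (0.81). The point at 98% of that stretch is not the path's end: its energy stands 4.8 kcal/mol above the minimum at the product end of the path. The step comes out with a -23.0 kcal/mol reaction energy in electronic energy between the minima at the two ends of the path at B3LYP-D3(BJ)/def2-SVP in the gas phase. On the same geometries the more reliable ωB97M-V/def2-TZVP gives this step a reaction energy of -31.5 kcal/mol.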